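`COc1cccc([C:9](=[O:8])[CH:2]=[C:3]=[O:5])c1.C[C:4]#[CH:10]`

Read from the structures as drawn, a phenyl ring with a methoxy group meta to its point of attachment sits on the carbonyl carbon C9, a hydrogen on C2, the ketene oxygen O5 on C3, a methyl group on C4 and a hydrogen on C10: `COc1cccc([C:9](=[O:8])[CH:2]=[C:3]=[O:5])c1.C[C:4]#[CH:10]>>COc1cccc(-[c:9]2[o:8][c:4](C)[cH:10][c:3](=[O:5])[cH:2]2)c1`. As drawn, from left to right, this step is a [4+2] cycloaddition of an alpha-oxoketene with an alkyne to a 4H-pyran-4-one.

The alpha-oxoketene `COc1cccc([C:9](=[O:8])[CH:2]=[C:3]=[O:5])c1` holds a chain of four atoms that end up in the new ring: O8 is doubly bonded to C9, C9 is singly bonded to C2, and C2 is doubly bonded to C3, which also carries its double bond to O5 as the central carbon of the ketene unit. The alkyne `[CH:10]#[C:4]C` brings the triple bond C4-C10, with the methyl-bearing carbon C4 and the terminal carbon C10. Nothing is lost from either molecule: the product holds every atom of both.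

Two bonds form. O8-C4 joins the carbonyl oxygen to the methyl-bearing alkyne carbon, and C3-C10 joins the central ketene carbon to the terminal alkyne carbon. Within the chain, C9-C2 rises to a double bond, while O8-C9 and C2-C3 each drop to a single bond. The triple bond C4-C10 becomes a double bond. No bond of the phenyl ring, the methoxy group or the methyl group changes.

The product `COc1cccc(-[c:9]2[cH:2][c:3](=[O:5])[cH:10][c:4](C)[o:8]2)c1` has a new six-membered ring made of O8, C9, C2, C3, C10 and C4. O8 is now the ring oxygen between C9 and C4, C9 bears the methoxyphenyl group, C4 bears the methyl group, C3 is a ring carbonyl carbon bearing O5, and C2 and C10 each keep their hydrogen.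

Both barriers count from the separated molecules, at B3LYP-D3(BJ)/def2-SVP, with geometries and harmonic frequencies of that level, as ideal gases at 298.15 K and 1 atm each; in this class two molecules meet at the saddle point. Added here are the changes in zero-point energy and thermal enthalpy and the entropy term, which is minus the temperature times the change in entropy. A correction of +12.5 kcal/mol leads from 12.6 kcal/mol in electronic energy to 25.1 kcal/mol in free energy. Two molecules become one unit at the saddle point, so free motion turns into vibration: the entropy term alone comes to +12.1 kcal/mol. 239 reactions counted for the class: a median correction of +12.7 kcal/mol, four in five between +11.4 kcal/mol and +13.9 kcal/mol; here it lies inside that range. What to try on a further reaction of the class: add 12.7 kcal/mol, allow a margin of 1.3 kcal/mol; at least four cases in five stayed inside that. Here: 12.6 kcal/mol plus 12.7 kcal/mol makes 25.3 kcal/mol, against 25.1 kcal/mol computed: 0.2 kcal/mol apart, inside the margin.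

How often such an estimate holds was counted on some computed cases of the class; for further cases it may hold less often.

B3LYP-D3(BJ)/def2-SVP puts this step's electronic barrier too low: on the same geometries ωB97M-V/def2-TZVP gives 20.4 kcal/mol.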